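`F/[CH:4]=[CH:7]/[CH:5]=[CH2:1].NC(=O)[CH:3]=[CH2:6]`

Both members pair one diene, `[CH2:1]=[CH:5]/[CH:7]=[CH:4]/F`, which carries fluorine on its terminus C4, with a dienophile that has a vinyl group. In each dienophile C3 bears the group that varies, while C6 at the other alkene end carries only hydrogens. The dienophile `[CH2:6]=[CH:3]C(N)=O` defines the carbamoyl member, and `[CH2:6]=[CH:3]C=O` defines the formyl member. Two bonds form, C1-C6 and C4-C3, so a ring of six atoms closes. The varied group thus sits directly on an atom that gains a bond.

From the structures one would expect the carbonyl of the formyl group to draw density strongly out of the alkene at C3 and C6. The forecaster reasoned that nothing would compete with the vinyl group for conjugation into that carbonyl. The forecaster thought that the nitrogen lone pair of the carbamoyl group would push into the same carbonyl. That push should partly saturate the carbonyl and weaken its pull on the alkene. The forecaster concluded that the carbamoyl dienophile would be the less activated partner. The forecaster expected the formyl member to have the lower barrier. The forecaster judged the size of that gap from what it thought typical of replacing the one carbonyl group with the other.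

What follows is electronic energy at ωB97M-V/def2-TZVP on geometries from B3LYP-D3(BJ)/def2-SVP in the gas phase wherever nothing else is named, with each barrier counted from the separated molecules. The blind forecast that the formyl member would have the lower barrier does not hold: the barrier in electronic energy above the separated molecules at ωB97M-V/def2-TZVP//B3LYP-D3(BJ)/def2-SVP in the gas phase for the carbamoyl member, 15.8 kcal/mol, is lower than that for the formyl member, 17.1 kcal/mol. As for the size of the gap, the blind forecast of 3.0 kcal/mol for the gap by which the formyl member would lie below the other, both barriers taken in electronic energy above the separated molecules at ωB97M-V/def2-TZVP//B3LYP-D3(BJ)/def2-SVP in the gas phase, came out 4.3 kcal/mol too large. Read from one member to the other, the barrier in electronic energy above the separated molecules at ωB97M-V/def2-TZVP//B3LYP-D3(BJ)/def2-SVP in the gas phase of the carbamoyl member lies 1.3 kcal/mol below that of the formyl member.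

The varied group stands on C3. The bond to ask about next is C4-C3. C4-C3 at the transition state of the carbamoyl member, 2.42 Å, is shorter than that bond at the transition state of the formyl member, 2.58 Å. At the other end of the alkene stands C6, and C1-C6 is the other new bond. C1-C6 at the transition state of the carbamoyl member, 2.13 Å, is longer than that bond at the transition state of the formyl member, 2.05 Å.

How far each bond has come needs a measure of its own. By bond order is meant the Wiberg bond order in the IAO basis, at B3LYP-D3(BJ)/def2-SVP. By that measure, at the transition state of the formyl member, C1-C6 is further along than C4-C3. For the two forming bonds of each member, the mean share of their change in bond order that the two forming bonds have made at the transition state of the formyl member, 33%, and that at the transition state of the carbamoyl member, 34%, are about the same. How evenly the two bonds change is the next question. The synchronicity at the transition state of the carbamoyl member, 0.78, is larger than that at the transition state of the formyl member, 0.63. Along the path, the transition state is early in both members.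

Each member ends with its six-membered ring closed, `NC(=O)[C@H]1CCC=C[C@@H]1F` for the carbamoyl group and `O=C[C@H]1CCC=C[C@@H]1F` for the formyl group. The reaction energy in electronic energy between the separate, relaxed molecules of the two sides at ωB97M-V/def2-TZVP//B3LYP-D3(BJ)/def2-SVP in the gas phase for the carbamoyl member, -49.8 kcal/mol, is lower than that for the formyl member, -46.2 kcal/mol. One further comparison concerns the two barriers. The barrier in electronic energy above the separated molecules at B3LYP-D3(BJ)/def2-SVP in the gas phase for the formyl member, 9.6 kcal/mol, and that for the carbamoyl member, 9.0 kcal/mol, are about the same.

Does the C1-C6 distance at the transition state go along with the barrier here?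

In this pair the lower barrier in electronic energy above the separated molecules at ωB97M-V/def2-TZVP//B3LYP-D3(BJ)/def2-SVP in the gas phase goes with the longer C1-C6 distance at the transition state.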